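A forecaster was shown the drawn structures, the list of changing bonds, the level of theory and the medium, and no number from the calculation. The reaction is `C/[C:1]([C:5](=O)[CH2:6]O)=[C:4](\C)N>>C[C:1](=[C:5]=O)[C:4](C)(N)[CH2:6]O`. In the reactant `C/[C:4](N)=[C:1](\C)[C:5](=O)[CH2:6]O`, the hydroxymethyl carbon C6 is bonded to the carbonyl carbon C5, and C5 is bonded to C1, which is drawn with a double bond to C4; C4 carries a methyl group and the amino group. In the product `C[C:1](=[C:5]=O)[C:4](C)(N)[CH2:6]O`, C6 is bonded to C4. Between the two pictures C6-C4 forms and C6-C5 breaks. C5-C1 rises to a double bond, and C1-C4 drops to a single bond. The reacting atoms C1, C4, C5 and C6 make a ring of four atoms at the saddle point.

The forecaster reasoned that the amino group feeds electron density through the double bond into the carbonyl group, and that this conjugation would be absent from the product. It reasoned that the ketene of the product would be a reactive cumulene. The forecaster judged the hydroxymethyl carbon a poor migrating group that could not stabilise a bridged arrangement by delocalisation. In the forecaster's view the nitrogen makes C4 the wrong kind of site for accepting a migrating carbon. The barrier was expected to be high on these counts. The forecaster argued that the product should lie above the reactant, so that the transition state should look like the product and be late. It expected the forming and the breaking bond to have nearly the same length at the saddle point, with the new bond guessed slightly the longer of the two.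

Now the geometry of the calculated saddle point. The calculation gives lengths of 2.27 Å for C6-C4 and 2.03 Å for C6-C5 at the transition state. For what follows on bonding, the bond orders are of Wiberg's kind, in the IAO basis and the charges are IAO charges, at B3LYP-D3(BJ)/def2-SVP on the data set's geometries. At the saddle point the calculation gives C6-C4 with a bond order of 0.30 at the transition state and C6-C5 with a bond order of 0.44. The two ring bonds that persist appear as C5-C1 with a bond order of 1.56 and C1-C4 with a bond order of 1.01. On how far each changing bond has come: C6-C4 stands at 30% of its change in bond order, and C6-C5 stands at 54% of its change in bond order. The calculation also shows that on average the two forming and breaking bonds stand at 42% of their change in bond order. The charges it gives on the three carbons involved in the shift are -0.18 e on C6, 0.33 e on C5 and 0.26 e on C4.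

The question of height comes next, and a convention is needed: what follows is electronic energy at B3LYP-D3/TZVP in the gas phase wherever nothing else is named, with each barrier counted from the reactant as the data set optimised it on its own. The energies are the RGD1 data set's own, at B3LYP-D3/TZVP; the set assigned the saddle point to this reaction with a trained classifier and reports no path followed from it at a DFT level; bond orders and charges are ours, at B3LYP-D3(BJ)/def2-SVP on the data set's geometries. The calculation gives a 74.1 kcal/mol barrier in electronic energy at B3LYP-D3/TZVP in the gas phase (above the reactant as the data set optimised it on its own). Between the two sides it gives a reaction energy of 23.8 kcal/mol in electronic energy at B3LYP-D3/TZVP in the gas phase (between the molecules of the two sides, each as the data set optimised it on its own). For the way back the calculation gives a reverse barrier of 50.2 kcal/mol in electronic energy at B3LYP-D3/TZVP in the gas phase (above the product as the data set optimised it on its own).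

The verdicts can be taken item by item. On the height of the barrier, the blind forecast of 58.0 kcal/mol for the barrier in electronic energy at B3LYP-D3/TZVP in the gas phase (above the reactant as the data set optimised it on its own) came out 16.1 kcal/mol too low. On the forming bond, the blind forecast of 2.05 Å for C6-C4 at the transition state came out 0.22 Å too short. On the breaking bond, the forecast of 1.95 Å for C6-C5 came out 0.08 Å too short, which counts as a hit. On the position of the saddle point between the two sides, the blind forecast that the transition state would be late does not hold: the transition state is central.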